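`CO/[CH:5]=[CH:1]/[CH2:8][B:3](OC)OC.FC[CH:7]=[O:6]`

The ring in which the bonds change has six atoms, C5, C1, C8, B3, O6 and C7, and the reaction as drawn lays them out: `CO/[CH:5]=[CH:1]/[CH2:8][B:3](OC)OC.FC[CH:7]=[O:6]>>CO[C@@H:5]([CH:1]=[CH2:8])[C@H:7](CF)[O:6][B:3](OC)OC`. The step drawn here, read from left to right, is an allylboration of an aldehyde. On the left stand two molecules. One is a boronic ester: its boron, B3, carries two methoxy groups and is bonded to the methylene carbon C8. C8 is joined by a single bond to C1, and C1 by a double bond to C5, which bears a methoxy group; that group and C8 are drawn trans across the double bond. The other molecule is fluoroacetaldehyde, whose carbonyl carbon C7 carries a fluoromethyl group and a double bond to the oxygen O6. On the right stands one molecule, a borate ester in which B3 is bonded to three oxygens. Two bonds are new: C5-C7 joins the two carbon chains, and B3-O6 ties the boron to the former carbonyl oxygen. One bond is gone: C8-B3 breaks. In the drawing, C1-C8 rises to a double bond, which makes C8 the end of a vinyl group on C5, while C5-C1 drops to a single bond and O6-C7 drops to a single bond. C5 and C7, neighbours in the product, are both drawn as stereocentres of defined configuration. For both reaction energies the reactant side's energy is taken off the product side's: a difference between the separate, relaxed molecules of the two sides; a single level serves throughout, B3LYP-D3(BJ)/def2-SVP in the gas phase, for geometries and harmonic frequencies too; the class is one in which two molecules become one. The correction of this step is +3.9 kcal/mol: its reaction energy is -45.4 kcal/mol in electronic energy and -41.5 kcal/mol with zero-point energy. The correction is a change in zero-point energy, the energy that every vibration keeps even at absolute zero: two molecules end as one, so free motion has turned into further vibrations, and the product side holds more zero-point energy. Across all classes, over 22,029 computed steps in which two molecules become one (none larger than 28 non-hydrogen atoms), around a median of +4.5 kcal/mol, four in five of the corrections lie from +3.4 kcal/mol to +5.6 kcal/mol; where no class is known, add 4.5 kcal/mol to the electronic reaction energy and keep a margin of 1.1 kcal/mol. That margin comes from the classes counted, most of them cycloadditions, and holds less often outside them. Set apart as this class, 98 counted steps show a median correction of +4.0 kcal/mol, with +3.3 kcal/mol to +4.6 kcal/mol for four in five; this step's own correction lies inside that range. The reaction energy with zero-point energy of a further step of this class is estimated by its electronic reaction energy plus 4.0 kcal/mol, the margin being 0.7 kcal/mol, as far as that range reaches from the median; neither margin says how accurate a reaction energy is at this level: each measures the spread of the correction. On this step, by the count of molecules alone, -45.4 kcal/mol plus 4.5 kcal/mol gives -40.9 kcal/mol, 0.6 kcal/mol from the computed -41.5 kcal/mol: inside the count's margin of 1.1 kcal/mol. The class's rule, worked likewise: -45.4 kcal/mol plus 4.0 kcal/mol gives -41.4 kcal/mol, 0.1 kcal/mol from the computed -41.5 kcal/mol, inside the class's margin of 0.7 kcal/mol; of the two the class's rule lands nearer.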